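`C[C:9]1=[N:4][C:2]1(C)[C:6]1(C)[N:3]=[CH:8]1`

Four atoms make up the ring in which this rearrangement happens: C9, N3, C6 and C2. In the starting material `C[C:9]1=[N:4][C:2]1(C)[C:6]1(C)[N:3]=[CH:8]1` three sides of that ring are already there. C9 is bonded to C2 inside one three-membered ring, C2 is joined to C6 by the link between the two small rings, and C6 is bonded to N3 inside the other three-membered ring. The fourth side, between C9 and N3, is open.

The product is `C[C:9]1([N:3]2[CH:8]=[C:6]2C)[N:4]=[C:2]1C`. Reading one drawing against the other, C9-N3 forms and C2-C6 breaks. The link between the two small rings therefore moves: the ring holding N3, C6 and C8 lets go of C2 at its carbon C6 and is held at C9 through its nitrogen. The double bonds move as well. C9-N4 drops to a single bond and C2-N4 rises to a double bond. In the other ring, N3-C8 drops to a single bond and C6-C8 rises to a double bond. Each three-membered ring keeps its three atoms, and every methyl group stays on its own carbon.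

That leaves several things open. How high is the climb? Where on the path does the top lie? How do the new bond and the breaking bond stand against each other on the way?

Two conventions come before any number. For the energies, what follows is electronic energy at B3LYP-D3(BJ)/def2-SVP in the gas phase wherever nothing else is named, with each barrier counted from the minimum at the reactant end of the path. For the bonding, the charges are IAO charges and the bond orders are of Wiberg's kind, in the IAO basis.

The thing to watch at the reactant end is the gap between C9 and N3, set against the link that still holds the two rings. There, 6% into the stretch of the path in which the bonds change, the electronic energy at B3LYP-D3(BJ)/def2-SVP in the gas phase stands at 21.6 kcal/mol above the minimum at the reactant end of the path; C9-N3 is 2.13 Å long (bond order 0.11), C2-C6 is 1.56 Å long (0.94).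

Next comes the middle of the stretch, with the same two bonds in view, and the calculation gives this: 52% into that stretch the energy stands at 54.7 kcal/mol; C9-N3 is 1.69 Å long (bond order 0.62), C2-C6 is 1.86 Å long (0.62).

Does each bond pass the midpoint of its own change at the same place? By the calculation, C9-N3 reaches half of its change at 44% of the stretch of the path in which the bonds change, while C2-C6 reaches half of its change at 61% of that stretch.

Where is the top? On this path the transition state lies at 62% of that stretch, and judged by how far the bond changes have come, the transition state is late. For the two bonds at that point the calculation finds that C9-N3 is further along than C2-C6 at the transition state. Is there a resting place anywhere on the way? According to the calculation, the path runs in one stage.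

Now the height. The calculation gives a barrier of 56.3 kcal/mol in electronic energy above the minimum at the reactant end of the path at B3LYP-D3(BJ)/def2-SVP in the gas phase. On the same geometries the second method gives a barrier of 61.0 kcal/mol in electronic energy above the minimum at the reactant end of the path at ωB97M-V/def2-TZVP//B3LYP-D3(BJ)/def2-SVP in the gas phase.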